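The difluoromethyl member is `FC(F)[C@@:1]12O[C@@H:2]([CH:9]=[CH:5]1)[C:6](C(F)(F)F)=[C:8]2C(F)(F)F`. C1, a bridgehead, carries the difluoromethyl group and is bonded to the ring oxygen, to C5 and to C8. C2, the other bridgehead, carries a hydrogen. C8, next to C1, carries a trifluoromethyl group, as does C6, and C5 and C9 are joined by a double bond. The 3-fluorophenyl member, `Fc1cccc([C@@:1]23[CH:5]=[CH:9][C@@H:2](O2)[C:6](C(F)(F)F)=[C:8]3C(F)(F)F)c1`, has that ring on C1 in place of the difluoromethyl group, and nothing else differs.

C1-C5 and C2-C9 break, C5 and C9 leave as acetylene, and the five-membered ring with its oxygen stays behind as a furan. Drawn in full, the step is `FC(F)[C@@:1]12O[C@@H:2]([CH:9]=[CH:5]1)[C:6](C(F)(F)F)=[C:8]2C(F)(F)F>>FC(F)[c:1]1o[cH:2][c:6](C(F)(F)F)[c:8]1C(F)(F)F.[CH:5]#[CH:9]`. The one change sits directly on C1, one end of a breaking bond.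

From the structures one would expect the group on C1 to matter because C1 changes from a saturated carbon toward a planar ring carbon. The forecaster reasoned that C1 would take on partial radical and positive character. A 3-fluorophenyl group should spread that character through its ring, and the meta fluorine should weaken this slightly. A difluoromethyl group would offer no such ring, and it should make the forming furan poorer in electrons still. The forecaster expected the 3-fluorophenyl member to have the lower barrier by a small but real margin.

What follows is electronic energy at ωB97M-V/def2-TZVP on geometries from B3LYP-D3(BJ)/def2-SVP in the gas phase wherever nothing else is named, with each barrier counted from the reactant at its lowest located minimum. The blind forecast that the 3-fluorophenyl member would have the lower barrier holds: the barrier in electronic energy above the reactant at its lowest located minimum at ωB97M-V/def2-TZVP//B3LYP-D3(BJ)/def2-SVP in the gas phase for the 3-fluorophenyl member, 39.8 kcal/mol, is lower than that for the difluoromethyl member, 42.2 kcal/mol. On the size of the gap, the blind forecast of 1.8 kcal/mol for the gap by which the 3-fluorophenyl member would lie below the other, both barriers taken in electronic energy above the reactant at its lowest located minimum at ωB97M-V/def2-TZVP//B3LYP-D3(BJ)/def2-SVP in the gas phase, came out 0.6 kcal/mol too small, which counts as a hit. From one member to the other, the barrier in electronic energy above the reactant at its lowest located minimum at ωB97M-V/def2-TZVP//B3LYP-D3(BJ)/def2-SVP in the gas phase of the 3-fluorophenyl member lies 2.4 kcal/mol below that of the difluoromethyl member.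

What does each transition state look like, bond by bond? By bond order is meant the Wiberg bond order in the IAO basis, by charge the IAO charge, at B3LYP-D3(BJ)/def2-SVP. C1-C5 is the bond on the atom that carries the change, and the two members are about the same in the share of its change in bond order that C1-C5 has made, the charge on C2, the charge on C9 and the charge on C5, all at the transition state. The next place to look is C2-C9, at the other bridgehead: the share of its change in bond order that C2-C9 has made at the transition state of the 3-fluorophenyl member, 55%, is smaller than that at the transition state of the difluoromethyl member, 61%. At the transition state of the difluoromethyl member, C2-C9 and C1-C5 are about equally far along. On C1 itself, the charge on C1 at the transition state of the difluoromethyl member, 0.17 e, is more negative than that at the transition state of the 3-fluorophenyl member, 0.20 e. Along the path as a whole, the transition state is central in both members.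

The step ends in the furan and acetylene, and the reaction energy in electronic energy between the separate, relaxed molecules of the two sides at ωB97M-V/def2-TZVP//B3LYP-D3(BJ)/def2-SVP in the gas phase for the difluoromethyl member, 18.9 kcal/mol, is higher than that for the 3-fluorophenyl member, 14.6 kcal/mol. Beside the barriers above stands a second pair: the barrier in electronic energy above the reactant at its lowest located minimum at B3LYP-D3(BJ)/def2-SVP in the gas phase for the difluoromethyl member, 37.0 kcal/mol, is higher than that for the 3-fluorophenyl member, 34.0 kcal/mol.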